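`CC(=O)[N-:5][N+:8](C)=[CH2:2].NC(=O)[CH:9]=[CH2:1]`

Let us write the changes on the board before anything else. C2-C1 forms and N5-C9 forms; those are the two new bonds. The partners are `CC(=O)[N-:5][N+:8](C)=[CH2:2]`, where the methylene carbon C2 is doubly bonded to the cationic N8 and N8 is bonded to the anionic N5, and `NC(=O)[CH:9]=[CH2:1]`, where the terminal methylene C1 is doubly bonded to C9 and C9 bears the carboxamide group. In the product `CC(=O)[N:5]1[N:8](C)[CH2:2][CH2:1][C@@H:9]1C(N)=O` the atoms N5, N8, C2, C1 and C9 make up a five-membered ring. C2-N8 drops to a single bond, and C1-C9 drops to a single bond. N5 keeps its acetyl group, N8 its methyl group, and the formal charges of the first partner are gone from the ring as drawn. The arrangement we follow is the exo one, with the carboxamide carbonyl group s-cis to the C1-C9 double bond.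

What do we want to know? How long are the two forming bonds at each place where we stop along the path? Where on the path does the transition state lie? How high is the barrier? And does the path run through in one go, or does it pause somewhere?

We need two conventions on the board. On the bonding side, bond orders are Wiberg bond orders in the IAO basis and charges are IAO charges. On the energy side, unless something else is named, an energy here is an electronic energy at B3LYP-D3(BJ)/def2-SVP in the gas phase, and a barrier is counted from the complex of the two partners.

Now we walk from the reactant end. At our opening stop we look at the two gaps, from C2 across to C1 and from N5 across to C9, and at the energy that goes with them: 25% into the stretch of the path in which the bonds change, the electronic energy at B3LYP-D3(BJ)/def2-SVP in the gas phase stands at 2.3 kcal/mol above the complex of the two partners; C2-C1 is 2.49 Å long (bond order 0.19), N5-C9 is 2.42 Å long (0.14).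

The next thing to locate is the top of the profile. In the calculation, the transition state comes at 33% of the stretch of the path in which the bonds change, and judged by how far the bond changes have come, the transition state is early. How high is that top? The path itself shows a barrier in electronic energy above the complex of the two partners at B3LYP-D3(BJ)/def2-SVP in the gas phase that comes to 2.6 kcal/mol. On the same geometries, a second treatment of the energy yields a barrier in electronic energy above the complex of the two partners at ωB97M-V/def2-TZVP//B3LYP-D3(BJ)/def2-SVP in the gas phase that comes to 6.1 kcal/mol.

Beyond the top we ask each new bond separately where its own midpoint falls. For the carbon-carbon bond, C2-C1 is half changed at 49% of the stretch of the path in which the bonds change. For the nitrogen-carbon bond, N5-C9 is half changed at 61% of that stretch.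

Does anything interrupt the way to the ring? As computed, the path has a single stage.

That leaves the product end. There we look once more at the same two distances, now inside the closing ring, and at where the energy has arrived: 98% into the stretch of the path in which the bonds change, the electronic energy at B3LYP-D3(BJ)/def2-SVP in the gas phase stands at 39.7 kcal/mol below the complex of the two partners; C2-C1 is 1.55 Å long (bond order 0.98), N5-C9 is 1.66 Å long (0.85).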